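Start with the bonds, and read them off the labels in this reaction: `c1c(C(=O)[C:2]([C@H](O)c2ccc([N+]([O-])=O)cc2)=[CH2:8])ccc(c1)OC.C[CH:3]C>>c1cc(ccc1[C@@H](O)[C:2](C(=O)c1ccc(cc1)OC)[CH2:8][CH:3](C)C)[N+]([O-])=O`. What has to be made? One new bond, C8-C3. What has to be broken? Nothing, as drawn. C8-C2 turns into a single bond. In kind, the step is an attack of a carbon radical at the unsubstituted end of an alkene that bears a carbonyl group.

Now look at what sits on the reacting atoms. C3 is the carbon of the isopropyl radical that holds the unpaired electron, and it carries two methyl groups. C8 is a methylene carbon with two hydrogens. Its neighbour C2 has no hydrogen at all. C2 bears the ketone carbonyl group, whose aryl ring has a methoxy group, and a carbon with a hydroxyl group and a ring with a nitro group. In the product, C2 is the carbon drawn as the radical centre, with three neighbours.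

That leaves you some questions. How close do C3 and C8 come at the saddle point? How much has the alkene bond stretched there? And what does the step cost?

Take the alkene bond of the substrate as your reference: it has C8-C2 at 1.33 Å at the path's start. Now turn to the saddle point, the one picture that answers the first two questions. The calculation places C8-C3 at 2.45 Å in the transition state, with C8-C2 at 1.35 Å in the transition structure. On the far side of the step you find a C8-C3 distance of 1.55 Å at the end of the path and C8-C2 at 1.49 Å at the path's product end.

What about the energies? For these, barriers count from the two partners' complex, in gas-phase electronic energy. Behind both geometries and energies stands the neural network potential OrbMol v2. How high is the climb? The calculation returns a barrier that comes to 2.1 kcal/mol. And where does the step finish? For the step as a whole, you have a reaction energy that comes to -32.4 kcal/mol from the first minimum to the last. The start is one located arrangement of the partners, in one conformer, which need not be the lowest. The potential stands in for ωB97M-V with def2-TZVPD.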